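What does this amino lactone turn into when it comes apart, and which bonds change on the way?

Begin with the drawing, `N[C@@H:3]1[C:8](=O)[O:1][CH2:9]1>>N[CH:3]=[CH2:9].O=[C:8]=[O:1]`: C3 carries the amino group and one hydrogen, its neighbour C8 is the carbonyl carbon, O1 is the ring oxygen bonded to C8, and C9 is a methylene bonded to both O1 and C3. A carbon-carbon bond breaks, a carbon-oxygen bond breaks, a carbon-carbon single bond becomes a double bond and a carbon-oxygen single bond becomes a double bond: this step and the other members of its class, steps that start from one molecule, taken from two public data sets and computed anew, share this pattern of bonds. Of a structure only the changing bonds, and which of them have an atom in common, decide on membership; 9 non-hydrogen atoms is the largest member's size.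

The reactant, `N[C@H:3]1[CH2:9][O:1][C:8]1=O`, is a lactone, an ester closed into a ring of four atoms, with a stereocentre at C3. The two bonds that break share no atom: C3-C8 links the amine-bearing carbon to the carbonyl carbon, and C9-O1 links the methylene to the ring oxygen. The other two ring bonds, C3-C9 and O1-C8, each rise to a double bond. One product, `[CH2:9]=[CH:3]N`, is an amine on a new carbon-carbon double bond, with the amino group at C3 and two hydrogens at C9. The other, `O=[C:8]=[O:1]`, is carbon dioxide, in which C8 now bears two double-bonded oxygens, O1 among them.

Counted from the minimum at the reactant end of the path: electronic energies, gas phase, geometries from B3LYP-D3(BJ)/def2-SVP throughout. -1.3 kcal/mol: by so much this step's barrier moves from M06-2X/def2-TZVP, 46.7 kcal/mol, to ωB97M-V/def2-TZVP, 45.4 kcal/mol. Over 99 steps of the class, computed alike, that change has a median of -0.9 kcal/mol; its middle eight tenths run from -1.5 kcal/mol to +0.7 kcal/mol: this step lies inside that span. The class's median move, -0.9 kcal/mol, is smaller than the allowance, so it is the allowance that counts; what carries over to a next step computed alike is the barrier at M06-2X/def2-TZVP plus the class's median, with an allowance of 1.6 kcal/mol, as an estimate of the barrier at ωB97M-V/def2-TZVP: it held in eight of ten or more of these steps. Taken as it is, this step's barrier at M06-2X/def2-TZVP misses the one at ωB97M-V/def2-TZVP by 1.3 kcal/mol; the class's median added gives a sum of 45.8 kcal/mol, 0.4 kcal/mol away: within the allowance. The 99 steps counted include this step.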